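`C[C:4](=[C:8](N)N)/[CH:1]=[CH:7]/C`

One bond has to be made in this step and none has to be broken outright: C8-C7 forms, and with it a chain becomes a ring. The open-chain reactant `C[C:4](=[C:8](N)N)/[CH:1]=[CH:7]/C` carries two amino groups on C8, a methyl group on C4 and a further methyl group on C7. In it C8 is doubly bonded to C4, C4 is singly bonded to C1, and C1 is doubly bonded to C7. When C8 and C7 are joined, the remaining bonds of the chain have to be redrawn. C8-C4 drops to a single bond. C4-C1 rises to a double bond. C1-C7 drops to a single bond. The product is `C[C:4]1=[CH:1][CH:7](C)[C:8]1(N)N`, in which C8 still holds both amino groups. At the saddle point the reacting atoms C8, C4, C1 and C7 form a ring of four atoms.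

The saddle point and the minima on both sides of it were optimised at B3LYP-D3(BJ)/def2-SVP in the gas phase. The two other levels considered are single points on those geometries. Two questions are then open. How high is the barrier to this ring closure? And how much does that number move when the level is changed while the geometries are kept?

A convention is needed before any energy is quoted: energies are given in electronic energy at B3LYP-D3(BJ)/def2-SVP in the gas phase, unless something else is named, and a barrier is counted from the minimum at the reactant end of the path.

The shifts come before the absolute values, and they are taken from the level of the geometries outward. For the level that stands nearest to it by name, the calculation gives the following: in electronic energy in the gas phase, the change from B3LYP-D3(BJ)/def2-SVP to B3LYP/def2-SVP//B3LYP-D3(BJ)/def2-SVP raises the barrier, counted from the minimum at the reactant end of the path, by 1.1 kcal/mol. For the third level, the calculation shows that in electronic energy in the gas phase, the change from B3LYP-D3(BJ)/def2-SVP to M06-2X/def2-TZVP//B3LYP-D3(BJ)/def2-SVP raises the barrier, counted from the minimum at the reactant end of the path, by 2.0 kcal/mol.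

What these shifts are applied to is the barrier itself, taken in the same order of levels. According to the calculation, on the geometries optimised at B3LYP-D3(BJ)/def2-SVP, the saddle point's and those of the minima on both sides, the barrier in electronic energy above the minimum at the reactant end of the path in the gas phase comes to 41.2 kcal/mol at B3LYP-D3(BJ)/def2-SVP, 42.3 kcal/mol at B3LYP/def2-SVP and 43.2 kcal/mol at M06-2X/def2-TZVP.

The reaction energies are a separate matter, since they compare the two minima and leave the saddle point aside. At the level of the geometries the calculation gives a 15.1 kcal/mol reaction energy in electronic energy between the minima at the two ends of the path at B3LYP-D3(BJ)/def2-SVP in the gas phase. The second level in the sequence yields a 16.1 kcal/mol reaction energy in electronic energy between the minima at the two ends of the path at B3LYP/def2-SVP//B3LYP-D3(BJ)/def2-SVP in the gas phase. The third level yields a 12.0 kcal/mol reaction energy in electronic energy between the minima at the two ends of the path at M06-2X/def2-TZVP//B3LYP-D3(BJ)/def2-SVP in the gas phase.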